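Which bonds have to be made and which broken, atom label by atom label, in `C=[C:6]([NH:8][C:9]#N)[NH:1]C>>C[NH:1][C:9]#N.C=[C:6]=[NH:8]`?

The bonds that change in this step: a carbon-nitrogen bond forms, two carbon-nitrogen bonds break and a carbon-nitrogen single bond becomes a double bond; the members of its class, steps that start from one molecule, drawn from a public data set and recomputed here, share this pattern. Membership goes by the changing bonds and by which of them share an atom, not by what else the molecule bears; the largest member has 10 non-hydrogen atoms.

What is the molecule that reacts? It is a single open-chain molecule built around C6. This carbon carries a double bond to a methylene end and single bonds to two nitrogens, N1 and N8, each of which bears one hydrogen. N1 also carries a methyl group, and N8 also carries C9, the carbon of a cyano group.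

Which atoms react? There are four: N1, C6, N8 and C9. N1 and N8 both stand on C6, and C9 stands on N8, so two atoms lie between N1 and C9 along the chain. At the saddle point these four reacting atoms form a ring of four atoms.

What becomes of each bond? N1-C9 forms, a new bond from the nitrogen with the methyl group to the cyano carbon. N8-C9 breaks, and N1-C6 breaks. N8-C6 rises to a double bond.

What comes out? The one molecule gives two. In `C[NH:1][C:9]#N`, a cyanamide, N1 now bears the cyano group. In `C=[C:6]=[NH:8]`, a ketenimine, C6 now has a double bond on each side, and N8 is bonded to C6 alone among the heavy atoms.

B3LYP-D3(BJ)/def2-SVP for energies, geometries and harmonic frequencies alike, an ideal gas at 298.15 K and 1 atm; in this class one molecule passes through the saddle point, and barriers count from the minimum at the reactant end of the path. From electronic to Gibbs free energy a barrier adds three changes: zero-point energy, thermal enthalpy, and entropy times minus the temperature. For this step the calculation gives 64.4 kcal/mol in electronic energy and 63.5 kcal/mol in free energy: its correction is -0.9 kcal/mol. 156 steps counted for the class: a median correction of -1.9 kcal/mol, four in five between -3.6 kcal/mol and -0.6 kcal/mol; this step's correction lies inside that range. Taking 1.9 kcal/mol off the electronic barrier of each of these steps gave the one in free energy to within 1.7 kcal/mol in at least four cases in five: the margin to keep. 64.4 kcal/mol less 1.9 kcal/mol leaves 62.5 kcal/mol; computed: 63.5 kcal/mol; the gap, 1.0 kcal/mol, lies inside the margin.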